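Notes to self, reactant end of the path, everything still as drawn: `[CH:2]#[N+:7][NH-:5].C/[CH:6]=[CH:3]\CC#N>>C[C@H:6]1[NH:5][N:7]=[CH:2][C@H:3]1CC#N`. On the left is `[CH:2]#[N+:7][NH-:5]`, a chain of three heavy atoms: C2 carries one hydrogen and is triple-bonded to N7, N7 carries the formal plus charge, and N5, joined to N7 by a single bond, carries one hydrogen and the formal minus charge. On the right is `C/[CH:6]=[CH:3]\CC#N`: C3 and C6 share the double bond, C6 bears the methyl group, and C3 bears a methylene with the cyano group on it, both substituents drawn on the same side of the double bond. As drawn, from left to right, this step is a 1,3-dipolar cycloaddition of a nitrile imine to an alkene.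

Now what has to change. Two bonds form: C2-C3 and N5-C6. In `C[C@H:6]1[NH:5][N:7]=[CH:2][C@H:3]1CC#N` they close a five-membered ring made of C2, C3, C6, N5 and N7. C3-C6 drops to a single bond. C2-N7 is drawn triple on the left and double on the right. N7-N5 is drawn single on both sides. Neither formal charge is left in the drawn product, and C3 and C6 are drawn there as stereocentres. The cyano group is drawn the same on both sides.

Conventions for what comes next. Unless something else is named, barriers are counted from the complex of the two partners and given in electronic energy, in the gas phase, at B3LYP-D3(BJ)/def2-SVP. Also, by bond order is meant the Wiberg bond order in the IAO basis, by charge the IAO charge.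

The pairs to watch are C2 with C3 and N5 with C6: at 2% of the stretch of the path in which the bonds change, the electronic energy at B3LYP-D3(BJ)/def2-SVP in the gas phase is 7.1 kcal/mol above the complex of the two partners, with C2-C3 at 2.73 Å (bond order 0.05), N5-C6 at 2.69 Å (0.05).

Where does the transition state lie? The transition state lies at 35% of the stretch of the path in which the bonds change. How high is it? In the calculation the climb comes out as a barrier of 12.8 kcal/mol at B3LYP-D3(BJ)/def2-SVP in the gas phase, in electronic energy, above the complex of the two partners. Right beside it stands a barrier of 14.0 kcal/mol at ωB97M-V/def2-TZVP//B3LYP-D3(BJ)/def2-SVP in the gas phase, in electronic energy, above the complex of the two partners. How far have the bond changes come there? Judged by how far the bond changes have come at the transition state, 26% on average (under 40% early, over 60% late), the transition state is early; the per cent of the stretch says where it lies on the way, which is another measure. The path has a single stage.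

Back to C2-C3 and N5-C6: at 50% of the stretch of the path in which the bonds change, the electronic energy at B3LYP-D3(BJ)/def2-SVP in the gas phase is 9.4 kcal/mol above the complex of the two partners, with C2-C3 at 2.13 Å (bond order 0.49), N5-C6 at 2.23 Å (0.42). From the point at 50% of that stretch the energy has 63.1 kcal/mol yet to fall to the minimum at the product end of the path. The computed step has a -53.7 kcal/mol reaction energy at B3LYP-D3(BJ)/def2-SVP in the gas phase, in electronic energy, between the minima at the two ends of the path.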